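How far along its path does the saddle point of this step lie, and does the step go with its class?

Let us take it slowly, and begin with the reaction as drawn, `O=[N+]([O-])c1ccc([C:7]2=[CH:6][C@@H:3]3O[C@H:4]2[CH:9]=[CH:1]3)cc1>>O=[N+]([O-])c1ccc([C:7]#[CH:6])cc1.o1[cH:3][cH:1][cH:9][cH:4]1`, looking at what sits on the reacting atoms. C7 bears an aryl group: a benzene ring with a nitro group at the position opposite its link to C7. C6, the partner of C7 across their double bond, bears a hydrogen. One end of that double bond therefore carries the aryl group, and the other end carries a hydrogen. C3 and C4 are the two bridgehead carbons. Each of them bears one hydrogen, and each is bonded to the bridging oxygen. C3 is joined to C6, and C4 is joined to C7, so the aryl-bearing carbon stands next to C4. C1 and C9 each bear one hydrogen and are joined by the second double bond of the reactant, with C1 bonded to C3 and C9 bonded to C4.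

The step drawn here, read from left to right, is a retro-Diels-Alder loss of an alkyne from a 7-oxanorbornadiene to a furan.

Now follow the atoms through the step. The reactant, `O=[N+]([O-])c1ccc([C:7]2=[CH:6][C@H:3]3[CH:1]=[CH:9][C@@H:4]2O3)cc1`, is a bicycle: a six-membered carbon ring spanned by a single oxygen bridge. Two bonds break, C3-C6 and C4-C7, and no new bond between atoms appears in the drawing. Each of the two joins a bridgehead carbon to one carbon of the C7-C6 double bond. With both gone, that pair of carbons leaves as one molecule, and C7-C6 rises to a triple bond. This gives the alkyne `[CH:6]#[C:7]c1ccc([N+](=O)[O-])cc1`, with the aryl group on C7 and the hydrogen on C6.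

The remaining atoms make up the second product. C3-C1 rises to a double bond, C9-C4 rises to a double bond, and C1-C9 drops to a single bond. The two carbon-oxygen bonds of the bridge stay in place, and the bridging oxygen becomes the ring oxygen. The furan `c1ccoc1` is a five-membered ring of four carbons and one oxygen, with a hydrogen on each carbon. The aryl group and its nitro group come through unchanged, and one molecule has become two.

How far a bond has come means the share that it has made of its change in Wiberg bond order between the path's two ends; energies are electronic, at B3LYP-D3(BJ)/def2-SVP, in the gas phase, counted from the minimum at the reactant end of the path.

33.6 kcal/mol up to the saddle point, +5.9 kcal/mol from end to end of the path.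

The saddle point in numbers: C3-C6 1.86 Å (bond order 0.57) and C4-C7 2.51 Å (bond order 0.23).

There the two breaking bonds have come 59% of their way on the mean; in its class, 90 steps computed alike, the median is 60% and eight of ten lie between 59% and 62%: this step lies at the lower edge of that span.

Cut in two at their median reaction energy, +11.2 kcal/mol, these steps part so: the less uphill half has its saddle points at a median of 60%, the other half at 61%: in this class the two halves do not part clearly; this step is of the less uphill half.

Beside two other classes computed alike, from the most downhill on, each with its median reaction energy and the median of how far the bonds have come at its saddle points: a 1,3-dipolar cycloaddition of a nitrile oxide to an alkene, 1,461 steps: -34.6 kcal/mol, 26%; a four-electron ring opening of a 2H-oxete, 209 steps: -27.6 kcal/mol, 48%; this step's class, 90 steps: +11.2 kcal/mol, 60%. On the same geometries the more reliable ωB97M-V/def2-TZVP gives this step a barrier of 42.0 kcal/mol. At ωB97M-V/def2-TZVP the median reaction energy for the 1,3-dipolar cycloaddition of a nitrile oxide to an alkene would be about -45 kcal/mol in place of -34.6 kcal/mol.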